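In the reaction as drawn, `O=C[C@H:1]1[CH2:8][C:9](c2ccccc2)=[N:6]1>>O=C/[CH:1]=[N:6]/[C:9](c1ccccc1)=[CH2:8]`, an aldehyde group sits on C1 and a phenyl group on C9. The ring of the reactant has four members: C1, C8, C9 and N6. C1 is a stereocentre, with the aldehyde group, one hydrogen, N6 and C8 as its four neighbours. C8 is a methylene group and carries nothing beyond its two hydrogens. C9 bears the phenyl group and is joined to N6 by the one double bond of the ring, and N6 carries nothing besides its two ring bonds. The aldehyde group therefore stands one atom away from the nitrogen, and the phenyl group stands on the carbon of the ring's double bond, directly beside N6 and C8.

The product on the right of the arrow is an open chain. Along it the atoms stand in the sequence aldehyde carbon, C1, N6, C9, C8, with the phenyl group still on C9. One connection separates the two drawings: C8-C1 breaks, and this is the single bond between the methylene carbon and the carbon bearing the aldehyde group. C8 ends as a terminal methylene group doubly bonded to C9, and C1 ends doubly bonded to N6, with the aldehyde group and one hydrogen on it. The stereocentre at C1 is gone in the product. The chain holds two carbon-nitrogen or carbon-carbon double bonds, one on each side of the link between N6 and C9, and the carbon-oxygen double bond of the aldehyde group stands directly beside one of them. No new connection between atoms arises: one bond is broken and three bonds change in order. At the saddle point of this ring opening, the aldehyde's carbonyl group is s-trans to the forming N6-C1 double bond.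

Each number in a solvent rests on single points at the gas-phase geometries, in electronic energy at B3LYP-D3(BJ)/def2-SVP, and is set against the gas phase; the barrier is counted from the minimum at the reactant end of the path; up to 0.5 kcal/mol counts as about the same. For this ring opening the calculation finds a barrier of 31.1 kcal/mol in the gas phase. With the conductor-like model, acetonitrile raises the barrier by 0.6 kcal/mol; toluene raises it by 0.3 kcal/mol: the second counts as about the same as in the gas phase. With SMD, acetonitrile raises the barrier by 1.6 kcal/mol; toluene raises it by 1.1 kcal/mol. The two continuum models part most for acetonitrile: SMD gives a barrier 1.0 kcal/mol higher than the conductor-like model. Charges are IAO charges. The labelled atoms are, as drawn, the ring carbons C1, C8 and C9 and the ring nitrogen N6: C8-C1 breaks, C8-C9 rises to a double bond, N6-C1 rises to a double bond, and C9-N6 drops to a single bond. At the transition state the labelled atoms bear about as much charge, signs aside, as at the reactant end of the path. In every 100 steps computed alike whose labelled atoms bear about as much charge, signs aside, at the transition state, acetonitrile in the conductor-like model lowers the barrier in 48, raises it in 17 and leaves it about the same in 35: this step belongs to the 17 with the higher barrier; in SMD acetonitrile raises this step's barrier.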